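The forecaster's first thought on seeing `c1c(CN(C[C:5]#[CH:2])c2ccc(cc2)C(=O)NCc2cscn2)cc2c(O)nc(nc2c1)C.C1CCCCC1[N:3]=[N+:1]=[N-:9]>>C(c1ccc(cc1)N(C[c:5]1[n:9][n:1][n:3]([cH:2]1)C1CCCCC1)Cc1cc2c(O)nc(C)nc2cc1)(NCc1ncsc1)=O` was of how much help either partner would get.

In kind, the step is a cycloaddition of an azide to a terminal alkyne that gives the 1,4-triazole. The forecaster was shown the structures, the changing bonds, the method and the questions, but no number. In the drawing, C2 is the terminal alkyne carbon and bears a hydrogen, while C5 bears a methylene group. N3 bears the cyclohexyl ring, and N9 is the azide nitrogen with no substituent. The new bonds are C2-N3 and C5-N9.

How high should the barrier be? The forecaster reasoned that no conjugated acceptor would activate the alkyne. The forecaster argued that the methylene group would insulate the amine nitrogen and that its inductive effect would be mild. The forecaster concluded that neither partner would get special electronic help. The main cost should lie in bending the azide and the alkyne out of their linear shapes. The forecaster assumed that dispersion contact between the substrate and the cyclohexyl ring would pull the figure down somewhat. The forecaster reasoned that no entropy term would offset that gain in the gas phase.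

Which forming bond should be the shorter one at the saddle point? The forecaster reasoned that the end nitrogen N9 could approach C5 closely and that C5-N9 would be the more advanced bond. The forecaster thought that the cyclohexyl group would make N3 a poorer partner. C2-N3 was expected to be the longer of the two, even with C2 itself open to approach.

What, then, is the height of the barrier? The zero is the isolated molecules, in gas-phase electronic energy. OrbMol v2 (a neural network potential) provided the energies and structures. The potential was fitted to ωB97M-V with def2-TZVPD. Geometries and energies both include a correction from a small network trained on related steps at the potential's target DFT level. For this step the calculation arrives at a barrier that comes to 14.9 kcal/mol. The blind forecast of 20.0 kcal/mol for the barrier lies 5.1 kcal/mol over the calculated value. A single initial conformer lies behind the barrier.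

What separates the two sides of the drawn step? The step as a whole carries a -80.9 kcal/mol reaction energy between the separated, relaxed molecules of the two sides.

How far have the bonds changed at the transition state? GFN2-xTB gave both the charges and the Wiberg bond orders. The two forming bonds show a bond order of 0.27 for C2-N3 at the transition state and a bond order of 0.26 for C5-N9. The alkyne unit has a bond order of 2.58 for C2-C5. Within the azide, the optimised structure has a bond order of 1.48 for N3-N1 and a bond order of 2.08 for N1-N9.

What are the distances themselves? The product has C2-N3 at 1.35 Å at the product end and a C5-N9 distance of 1.36 Å at the product end. The saddle point, for its part, has C2-N3 of length 2.10 Å at the transition state. The guess of 2.25 Å for C2-N3 is 0.15 Å longer than the calculated value. The partner bond measures a C5-N9 distance of 2.18 Å at the transition state. The forecast of 2.04 Å for C5-N9 is 0.14 Å shorter than the calculated value. The guess that C5-N9 would be shorter than C2-N3 at the saddle point did not hold.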